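Look first at what sits on the reacting atoms in `FC(F)(F)[C:2](=[NH:7])[O:3][CH2:1]/[CH:8]=[CH:9]\c1ccco1>>FC(F)(F)[C:2]([NH:7][C@H:9](c1ccco1)[CH:8]=[CH2:1])=[O:3]`. C2 carries the trifluoromethyl group, with N7 and O3 beside it. C1 is a methylene end on O3. C9 carries the furyl ring and stands in a cis double bond to C8. What has to change? N7-C9 forms and O3-C1 breaks. C2-O3 rises to a double bond and N7-C2 drops to a single bond. C1-C8 rises to a double bond and C8-C9 drops to a single bond. The step drawn here, read from left to right, is a [3,3]-sigmatropic rearrangement of an allylic imidate to an amide (the Overman type). At the saddle point the reacting atoms form a ring of six atoms, in a chair.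

What would you expect from these structures alone? The forecaster reasoned that the trifluoromethyl group would pull electron density from C2 and lower the barrier. It reasoned that the furyl ring should stabilise partial positive or radical character at C9. The forecaster argued that the cis alkene would push the furyl ring toward a pseudo-axial position and add a cost. For the reaction energy, the forecaster reasoned that going from imidate to amide would be strongly downhill. The forecaster expected a cost from the lost conjugation of the alkene with the furyl ring. It concluded that the step would still be clearly exothermic.

So how high is the barrier? Unless something else is named, an energy here is an electronic energy at ωB97M-V/def2-TZVP on geometries from B3LYP-D3(BJ)/def2-SVP in the gas phase and a barrier is counted from the reactant at its lowest located minimum. The calculation gives a barrier of 37.6 kcal/mol above the reactant at its lowest located minimum, in electronic energy at ωB97M-V/def2-TZVP//B3LYP-D3(BJ)/def2-SVP in the gas phase. On the height, the blind forecast of 27.0 kcal/mol for the barrier in electronic energy above the reactant at its lowest located minimum at ωB97M-V/def2-TZVP//B3LYP-D3(BJ)/def2-SVP in the gas phase turned out 10.6 kcal/mol too low.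

Where does the count start? The path has a starting point of its own, and it yields a barrier of 29.0 kcal/mol above the minimum at the reactant end of the path, in electronic energy at ωB97M-V/def2-TZVP//B3LYP-D3(BJ)/def2-SVP in the gas phase.

Now you keep the geometries and vary the level. The barrier in electronic energy above the reactant at its lowest located minimum in the gas phase, always with the saddle point and the minima on both sides as optimised at B3LYP-D3(BJ)/def2-SVP, comes to 31.2 kcal/mol at B3LYP-D3(BJ)/def2-SVP, 36.3 kcal/mol at PBE0-D3(BJ)/def2-SVP, 38.3 kcal/mol at ωB97X-D/def2-TZVP and 37.6 kcal/mol at ωB97M-V/def2-TZVP. How far does each move from the geometry's own level? Set against B3LYP-D3(BJ)/def2-SVP, PBE0-D3(BJ)/def2-SVP//B3LYP-D3(BJ)/def2-SVP raises the barrier, counted from the reactant at its lowest located minimum, by 5.1 kcal/mol; both barriers are in electronic energy in the gas phase. Next, set against B3LYP-D3(BJ)/def2-SVP, ωB97X-D/def2-TZVP//B3LYP-D3(BJ)/def2-SVP raises the barrier, counted from the reactant at its lowest located minimum, by 7.1 kcal/mol; both barriers are in electronic energy in the gas phase.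

And where does the step lead? The product lies at a reaction energy of -12.9 kcal/mol between the reactant and the product, each at its lowest located minimum, in electronic energy at ωB97M-V/def2-TZVP//B3LYP-D3(BJ)/def2-SVP in the gas phase. The blind forecast of -14.0 kcal/mol for the reaction energy in electronic energy between the reactant and the product, each at its lowest located minimum at ωB97M-V/def2-TZVP//B3LYP-D3(BJ)/def2-SVP in the gas phase turned out 1.1 kcal/mol too low, which counts as a hit. The path spans a reaction energy of -17.1 kcal/mol between the minima at the two ends of the path, in electronic energy at ωB97M-V/def2-TZVP//B3LYP-D3(BJ)/def2-SVP in the gas phase. The geometry's own level gives a reaction energy of -15.1 kcal/mol between the minima at the two ends of the path, in electronic energy at B3LYP-D3(BJ)/def2-SVP in the gas phase.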